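`C/[C:4](O)=[CH:3]/[C-:1]=[NH2+:2]`

The bond to be made is C4-H3 and the bond to be broken is C3-H3, in the step `C/[C:4](O)=[CH:3]/[C-:1]=[NH2+:2]>>C[CH:4](O)[C:3]#[C:1][NH2:2]`. H3 thus passes from C3 to the neighbouring C4, and it is the one atom that changes partners. In the reactant, C4 carries a methyl group and a hydroxyl group and is double-bonded to C3. C3 carries H3 and is joined by a single bond to C1. C1 bears a formal negative charge and is double-bonded to N2, which bears a formal positive charge and two hydrogens of its own. The two formal charges cancel, so the molecule is neutral overall. In the product, C4 carries the methyl group, the hydroxyl group and the former H3, and C3 and C1 carry no hydrogen. N2 is the nitrogen of an amino group, and the drawing shows no formal charges.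

Three bonds between heavy atoms change in the same step. N2-C1 drops to a single bond, C4-C3 drops to a single bond, and C3-C1, drawn single in the reactant, is drawn triple in the product. The methyl group and the hydroxyl group stay on C4 throughout.

The drawn structures settle all of this and stop there. They give no energy and no position for the saddle point. Four questions stay open. How high is the barrier for the passage of H3 between C3 and C4? Where on the path does the transition state lie? Does the path run in a single stage or in several? And how does the product end stand in energy against the reactant end?

For the numbers that answer these, what follows is electronic energy at B3LYP-D3(BJ)/def2-SVP in the gas phase wherever nothing else is named, with each barrier counted from the minimum at the reactant end of the path. By bond order is meant the Wiberg bond order in the IAO basis.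

The atoms to watch along the path are H3 and its two carbon neighbours, C3 and C4. The measures are the two distances from H3 and the bond orders that go with them. For this pair of bonds, at 4% of the stretch of the path in which the bonds change the electronic energy at B3LYP-D3(BJ)/def2-SVP in the gas phase is 35.6 kcal/mol above the minimum at the reactant end of the path, with C4-H3 at 1.91 Å (bond order 0.04), C3-H3 at 1.12 Å (0.86).

Attention now moves to the top of the climb. Where does it stand on the path? The transition state comes at 51% of the stretch of the path in which the bonds change, and judged by how far the bond changes have come, the transition state is central. What separates H3 from C3 and from C4 at that point? For the same pair of bonds, at 51% of the stretch of the path in which the bonds change the electronic energy at B3LYP-D3(BJ)/def2-SVP in the gas phase is 61.1 kcal/mol above the minimum at the reactant end of the path, with C4-H3 at 1.43 Å (bond order 0.41), C3-H3 at 1.33 Å (0.43). The climb to the saddle point comes out as a 61.1 kcal/mol barrier in electronic energy above the minimum at the reactant end of the path at B3LYP-D3(BJ)/def2-SVP in the gas phase, beside a 59.9 kcal/mol barrier in electronic energy above the minimum at the reactant end of the path at ωB97M-V/def2-TZVP//B3LYP-D3(BJ)/def2-SVP in the gas phase. As for the number of stages, the path has a single stage.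

The next place to look is the product side of the saddle point, with the same hydrogen and the same two carbons in view. There, at 95% of the stretch of the path in which the bonds change the electronic energy at B3LYP-D3(BJ)/def2-SVP in the gas phase is 37.0 kcal/mol above the minimum at the reactant end of the path, with C4-H3 at 1.14 Å (bond order 0.83), C3-H3 at 1.80 Å (0.04). The point at 95% of that stretch is not the path's end: its energy stands 25.2 kcal/mol above the minimum at the product end of the path. The calculation assigns the step an 11.8 kcal/mol reaction energy in electronic energy between the minima at the two ends of the path at B3LYP-D3(BJ)/def2-SVP in the gas phase.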